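Look at the drawing before anything else, class. `Br/[C:8](=[CH:2]\CCCC[CH:1]=[CH2:4])[CH:3]=[CH2:7]>>Br[C:8]1=[CH:3][CH2:7][CH2:4][C@@H:1]2CCCC[C@H:2]21` C8 carries a bromine atom and is double-bonded to C2. Its other neighbour, C3, is double-bonded to C7, a methylene end. C2 carries a tether of four methylene groups, and that tether ends at C1, which is double-bonded to the methylene end C4. What has to happen? Two bonds form, C2-C1 and C7-C4. In the same step, C8-C3 rises to a double bond, and C2-C8, C3-C7 and C1-C4 each drop to a single bond. The product has two six-membered rings sharing one bond.

The step drawn here, read from left to right, is an intramolecular Diels-Alder reaction.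

So how high is the climb to the saddle point, and how many numbers can that one saddle point carry? Unless the sentence names something else, read every energy as electronic energy at ωB97M-V/def2-TZVP on geometries from B3LYP-D3(BJ)/def2-SVP in the gas phase and every barrier as measured from the reactant at its lowest located minimum. Your starting point is a barrier of 25.1 kcal/mol above the reactant at its lowest located minimum, in electronic energy at ωB97M-V/def2-TZVP//B3LYP-D3(BJ)/def2-SVP in the gas phase.

Now go through the kinds of energy. What happens with zero-point energy? You get a barrier of 26.0 kcal/mol above the reactant at its lowest located minimum, in electronic energy with zero-point energy at ωB97M-V/def2-TZVP//B3LYP-D3(BJ)/def2-SVP in the gas phase. And with enthalpy? The step has a barrier of 24.5 kcal/mol above the reactant at its lowest located minimum, in enthalpy at ωB97M-V/def2-TZVP//B3LYP-D3(BJ)/def2-SVP in the gas phase. Free energy comes next, and the calculation gives a barrier of 29.6 kcal/mol above the reactant at its lowest located minimum, in free energy (harmonic, 1 atm) at ωB97M-V/def2-TZVP//B3LYP-D3(BJ)/def2-SVP in the gas phase.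

What about the soft vibrations? The treatment of low modes after Grimme gives each vibration an entropy between that of a harmonic oscillator and that of a free rotor, the closer to the rotor the softer the vibration, while zero-point energy and enthalpy stay harmonic. With that treatment you arrive at a barrier of 28.1 kcal/mol above the reactant at its lowest located minimum, in free energy (low modes after Grimme, 1 atm) at ωB97M-V/def2-TZVP//B3LYP-D3(BJ)/def2-SVP in the gas phase.

And the standard state? The harmonic treatment gives you a barrier of 29.6 kcal/mol above the reactant at its lowest located minimum, in free energy (harmonic, 1 M) at ωB97M-V/def2-TZVP//B3LYP-D3(BJ)/def2-SVP in the gas phase. The low-mode treatment gives you a barrier of 28.1 kcal/mol above the reactant at its lowest located minimum, in free energy (low modes after Grimme, 1 M) at ωB97M-V/def2-TZVP//B3LYP-D3(BJ)/def2-SVP in the gas phase.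

Now keep the geometries and change the method. On the geometries optimised at B3LYP-D3(BJ)/def2-SVP, the saddle point's and those of the minima on both sides, the barrier in electronic energy above the reactant at its lowest located minimum in the gas phase comes to 19.5 kcal/mol at B3LYP-D3(BJ)/def2-SVP, 24.5 kcal/mol at M06-2X/def2-TZVP, 19.8 kcal/mol at PBE0-D3(BJ)/def2-TZVP, 25.8 kcal/mol at ωB97X-D/def2-TZVP and 25.1 kcal/mol at ωB97M-V/def2-TZVP. Take each against the method of the geometry. In electronic energy in the gas phase, the change from B3LYP-D3(BJ)/def2-SVP to M06-2X/def2-TZVP//B3LYP-D3(BJ)/def2-SVP raises the barrier, counted from the reactant at its lowest located minimum, by 5.0 kcal/mol. In electronic energy in the gas phase, the change from B3LYP-D3(BJ)/def2-SVP to PBE0-D3(BJ)/def2-TZVP//B3LYP-D3(BJ)/def2-SVP moves the barrier, counted from the reactant at its lowest located minimum, by 0.3 kcal/mol: the two values count as about the same. In electronic energy in the gas phase, the change from B3LYP-D3(BJ)/def2-SVP to ωB97X-D/def2-TZVP//B3LYP-D3(BJ)/def2-SVP raises the barrier, counted from the reactant at its lowest located minimum, by 6.3 kcal/mol.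

What does a continuum solvent do? At B3LYP-D3(BJ)/def2-SVP, in electronic energy, a conductor-like polarizable continuum model of acetonitrile in place of the gas phase moves the barrier, counted from the reactant at its lowest located minimum, by 0.3 kcal/mol: the two values count as about the same. At B3LYP-D3(BJ)/def2-SVP, in electronic energy, the SMD (solvation model based on density) continuum model of acetonitrile in place of the gas phase moves the barrier, counted from the reactant at its lowest located minimum, by 0.3 kcal/mol: the two values count as about the same. At B3LYP-D3(BJ)/def2-SVP, in electronic energy, a conductor-like polarizable continuum model of toluene in place of the gas phase moves the barrier, counted from the reactant at its lowest located minimum, by 0.2 kcal/mol: the two values count as about the same. At B3LYP-D3(BJ)/def2-SVP, in electronic energy, the SMD (solvation model based on density) continuum model of toluene in place of the gas phase moves the barrier, counted from the reactant at its lowest located minimum, by 0.3 kcal/mol: the two values count as about the same.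

Where does the step lead? The step has a reaction energy of -42.1 kcal/mol between the minima at the two ends of the path, in electronic energy at B3LYP-D3(BJ)/def2-SVP in the gas phase. It also has a reaction energy of -44.6 kcal/mol between the minima at the two ends of the path, in electronic energy at ωB97M-V/def2-TZVP//B3LYP-D3(BJ)/def2-SVP in the gas phase.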